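`CO[C:4]([CH:5]=[CH2:8])=[CH2:9].COC(=O)[C:3](Br)=[CH2:2]>>COC(=O)[C@@:3]1(Br)[CH2:9][C:4](OC)=[CH:5][CH2:8][CH2:2]1`

`C[C:4]([CH:5]=[CH2:8])=[CH2:9].COC(=O)[C:3](Br)=[CH2:2]>>COC(=O)[C@:3]1(Br)[CH2:9][C:4](C)=[CH:5][CH2:8][CH2:2]1`

The pair shown is made of two reactions of a single class: from left to right as drawn, a Diels-Alder reaction each time.

The single change between the two structures is the group on C4: a methoxy group in the methoxy member, a methyl group in the methyl member. In each member the left-hand side holds two molecules. One is a diene, a chain of four carbons in the sequence C9, C4, C5, C8, with the double bonds C4-C9 and C8-C5. The other is an alkene with the double bond C2-C3, and its C3 carries bromine and an ester group. The right-hand side holds one molecule, a six-membered carbon ring running through C2, C3, C9, C4, C5 and C8. The bond changes as drawn are the same for both members. Two bonds form that the left-hand side lacks: C8-C2 and C9-C3. C5-C4 rises to a double bond. Each of C4-C9, C8-C5 and C2-C3 drops to a single bond. The changed group stands on C4 on both sides, and so on an atom whose bonds change. On the right-hand side, C4 is the ring carbon next to C9 and two bonds from C3.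

The four numbers rest on the structures optimised at B3LYP-D3(BJ)/def2-SVP, on which the harmonic frequencies are computed at the same level; the reaction energies compared come from the single level B3LYP-D3(BJ)/def2-SVP, for the gas phase; lower means more negative or less positive, and a lower member is named only where the two differ by more than 1.0 kcal/mol; for both members the reaction energy is taken between the separate, relaxed molecules of the two sides, right-hand side less left-hand side; each free energy is that of ideal gases at 1 atm and 298.15 K; two molecules end as one in both reactions: translation and rotation are given up for vibration, a loss of entropy that the free energy counts and the electronic energy does not. The methoxy member's reaction energy in electronic energy amounts to -50.1 kcal/mol, the methyl member's to -50.9 kcal/mol: a difference of 0.8 kcal/mol, too close to call. Taken in free energy, the reaction energy is -30.7 kcal/mol in the methoxy member's case and -31.9 kcal/mol in the methyl member's; the difference comes to 1.2 kcal/mol, and the lower value belongs to the methyl member. Run the methyl member's reaction forwards and the methoxy member's backwards, on paper: the energy of that exchange is the methyl member's reaction energy less the methoxy member's. As the kind of energy changes, the methoxy member's reaction energy shifts by +19.4 kcal/mol, the methyl member's by +19.0 kcal/mol; that takes the difference from -0.8 kcal/mol to -1.2 kcal/mol: a change of 0.4 kcal/mol. The count for this class covers 3,577 pairs built from 3,821 reactions: a reaction energy shifts by 18.9 kcal/mol in the median, a difference by 0.4 kcal/mol (sizes only); eight in ten differences change by 0.8 kcal/mol at most; of 2,301 pairs with a lower member in electronic energy, that member is still the lower in free energy in 2,071, the other one in none, and the call is too close in 230; this pair was itself counted. If the pair is a new one of this class, estimate the difference in free energy by the one in electronic energy; eight times out of ten the two lie within 0.8 kcal/mol; in 2,071 of the 2,301 ranked pairs the lower member stays the same; for a single reaction energy the median shift is 18.9 kcal/mol, two times the difference's 0.4 kcal/mol or more; whether the harmonic treatment is right in itself, these counts do not say. This pair's own difference changes by 0.4 kcal/mol between the two settings, within the rule's 0.8 kcal/mol; no ranking can be given in electronic energy; in free energy the methyl member is the lower.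

How often such an estimate holds was counted on some computed cases of the class; for further cases it may hold less often.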